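`FC(F)(F)O[C@H:5]1[CH2:4][C:6](c2ccccc2)=[N:2]1`

C5 carries the trifluoromethoxy group and one hydrogen, and its neighbours in the ring are C4, a plain methylene, and N2, which bears no substituent. C6 carries the phenyl group and is joined to N2 by the drawn double bond. The molecule is `FC(F)(F)O[C@H]1CC(c2ccccc2)=N1`, a four-membered ring with one nitrogen in it. The step as drawn is `FC(F)(F)O[C@H:5]1[CH2:4][C:6](c2ccccc2)=[N:2]1>>FC(F)(F)O/[CH:5]=[N:2]/[C:6](c1ccccc1)=[CH2:4]`. The step drawn here, read from left to right, is a four-electron ring opening of a 1-azetine.

Reading across the arrow: C4-C5 breaks. N2-C5 rises to a double bond, C4-C6 rises to a double bond, and C6-N2 drops to a single bond. So the ring is gone on the right, and the open chain has the trifluoromethoxy group on C5 at one end and a methylene end at C4 at the other, with the phenyl group still on C6.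

One saddle point joins the two ends. How high is it, and what exactly does "the barrier" mean for it? Which kind of energy is being quoted, and from which minimum is it counted?

For these notes, energies are given in electronic energy at ωB97M-V/def2-TZVP//B3LYP-D3(BJ)/def2-SVP in the gas phase, unless something else is named, and a barrier is counted from the reactant at its lowest located minimum. On that footing the calculation gives a barrier of 30.6 kcal/mol in electronic energy above the reactant at its lowest located minimum at ωB97M-V/def2-TZVP//B3LYP-D3(BJ)/def2-SVP in the gas phase.

Now the kinds of energy, one at a time. Zero-point energy is the next term, and the step has a barrier of 29.0 kcal/mol in electronic energy with zero-point energy above the reactant at its lowest located minimum at ωB97M-V/def2-TZVP//B3LYP-D3(BJ)/def2-SVP in the gas phase. Going from electronic energy to electronic energy with zero-point energy at B3LYP-D3(BJ)/def2-SVP in the gas phase lowers the barrier, counted from the reactant at its lowest located minimum, by 1.6 kcal/mol.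

Thermal terms come in with the enthalpy. The enthalpy of activation is the enthalpy of the saddle point minus the enthalpy of the reactant. For this ring opening the calculation has a barrier of 28.9 kcal/mol in enthalpy above the reactant at its lowest located minimum at ωB97M-V/def2-TZVP//B3LYP-D3(BJ)/def2-SVP in the gas phase. Going from electronic energy to enthalpy at B3LYP-D3(BJ)/def2-SVP in the gas phase lowers the barrier, counted from the reactant at its lowest located minimum, by 1.7 kcal/mol.

Free energy comes next, and the saddle point stands at a barrier of 29.9 kcal/mol in free energy (harmonic, 1 atm) above the reactant at its lowest located minimum at ωB97M-V/def2-TZVP//B3LYP-D3(BJ)/def2-SVP in the gas phase. Going from electronic energy to free energy (harmonic, 1 atm) at B3LYP-D3(BJ)/def2-SVP in the gas phase moves the barrier, counted from the reactant at its lowest located minimum, by 0.7 kcal/mol, which counts as about the same.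

The treatment of low modes is the next choice, and the step then shows a barrier of 29.5 kcal/mol in free energy (low modes after Grimme, 1 atm) above the reactant at its lowest located minimum at ωB97M-V/def2-TZVP//B3LYP-D3(BJ)/def2-SVP in the gas phase. Going from electronic energy to free energy (low modes after Grimme, 1 atm) at B3LYP-D3(BJ)/def2-SVP in the gas phase lowers the barrier, counted from the reactant at its lowest located minimum, by 1.2 kcal/mol.

Last comes the standard state. With the other standard state, the harmonic treatment has a barrier of 29.9 kcal/mol in free energy (harmonic, 1 M) above the reactant at its lowest located minimum at ωB97M-V/def2-TZVP//B3LYP-D3(BJ)/def2-SVP in the gas phase. The low-mode treatment has a barrier of 29.5 kcal/mol in free energy (low modes after Grimme, 1 M) above the reactant at its lowest located minimum at ωB97M-V/def2-TZVP//B3LYP-D3(BJ)/def2-SVP in the gas phase.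

Where does the count start? So far it starts at the reactant's lowest minimum. The path itself begins at a minimum of its own, which makes a second zero. The calculation has a barrier of 29.1 kcal/mol in electronic energy above the minimum at the reactant end of the path at ωB97M-V/def2-TZVP//B3LYP-D3(BJ)/def2-SVP in the gas phase.

And where does the step lead? The step has a reaction energy of -3.3 kcal/mol in electronic energy between the minima at the two ends of the path at ωB97M-V/def2-TZVP//B3LYP-D3(BJ)/def2-SVP in the gas phase. The calculation also gives a reaction energy of -7.6 kcal/mol in electronic energy between the minima at the two ends of the path at B3LYP-D3(BJ)/def2-SVP in the gas phase.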